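Which bonds does the step `Fc1ccc([C:5]#[N+:3][CH2-:6])cc1.CCOC[C:4]#[CH:2]>>CCOC[C:4]1=[CH:2][C:5](c2ccc(F)cc2)=[N:3][CH2:6]1` make and unmake, and what sits at its reacting atoms?

The step drawn here, read from left to right, is a 1,3-dipolar cycloaddition of a nitrile ylide to an alkyne.

Two bonds have to be made, C5-C2 and C6-C4, and every pair of atoms bonded on the left stays bonded on the right. C2-C4 drops from a triple to a double bond. The carbon-nitrogen triple bond of the ylide is drawn as a double bond in the product.

The left side holds two molecules. One is the nitrile ylide, in which a triple bond joins C5 to N3, with the formal positive charge on N3 and the formal negative charge on C6. The other is a terminal alkyne and also an ether: C2 is its end carbon and carries one hydrogen, and C4 carries an ethoxymethyl group.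

The right side holds one uncharged molecule, built on a five-membered ring of C4, C2, C5, N3 and C6. The formal charges on N3 and C6 are gone from the drawing. The two double bonds of this ring lie between C2 and C4 and between C5 and N3, and C6 is the one ring atom that has no double bond.

C5 bears a para-fluorophenyl group, and C6 is a methylene end with two hydrogens. The new bond C5-C2 joins the aryl-bearing carbon to the hydrogen-bearing end of the alkyne. The new bond C6-C4 joins the methylene carbon to the alkyne carbon with the ethoxymethyl group.

The two reaction energies told here are taken between the separate, relaxed molecules of the two sides, as the product side's energy less the reactant side's; the geometries, the harmonic frequencies and the energies all come from one level, B3LYP-D3(BJ)/def2-SVP in the gas phase; the class is one in which two molecules become one. A correction of +5.6 kcal/mol leads from this step's reaction energy of -95.4 kcal/mol in electronic energy to -89.8 kcal/mol with zero-point energy. Zero-point energy is what vibrations hold even at absolute zero; where two molecules join, part of their translation and rotation turns into new vibrations, which add to the product side's zero-point energy. For the 22,029 computed steps of whatever class in which two molecules become one, the largest with 28 non-hydrogen atoms, the corrections centre on a median of +4.5 kcal/mol, with four in five between +3.4 kcal/mol and +5.6 kcal/mol; a step of an unknown class can go by this: add 4.5 kcal/mol to its electronic reaction energy, give or take 1.1 kcal/mol. That count is mostly of cycloadditions, though, and a whole class of any kind can lie outside its margin. Narrowed to this class (296 counted steps) the median correction is +5.7 kcal/mol and four in five fall between +5.4 kcal/mol and +6.4 kcal/mol; this step lies inside that range. For a further step of the class: add 5.7 kcal/mol to its electronic reaction energy to obtain the one with zero-point energy; margin 0.7 kcal/mol, as far as that range reaches from the median; both margins are on the correction between the two kinds of energy, neither on the level's own error. Worked on this step, the rule by the count of molecules gives -90.9 kcal/mol; computed: -89.8 kcal/mol; 1.1 kcal/mol apart, inside the count's margin of 1.1 kcal/mol. With the class known, -95.4 kcal/mol plus 5.7 kcal/mol comes to -89.7 kcal/mol, which leaves 0.1 kcal/mol to the computed -89.8 kcal/mol, inside the class's margin of 0.7 kcal/mol; on this step the class's rule is the closer of the two.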